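In the reaction as drawn, `CC(=O)[C:6]#[N+:8][O-:2].C1COC([C:9]#[N:3])O1>>CC(=O)[c:6]1[n:8][o:2][c:9](C2OCCO2)[n:3]1`, an acetyl group sits directly on C6, the carbon end of the nitrile oxide, whose oxygen end is O2. The step drawn here, read from left to right, is a 1,3-dipolar cycloaddition of a nitrile oxide to a nitrile. The three atoms C6, N8 and O2 make up the dipole, with the formal positive charge on N8 and the formal negative charge on O2. The nitrile is a cyano group, C9 triple-bonded to N3, and C9 is attached to the carbon of a dioxolane ring that stands between the two ring oxygens, an acetal carbon bearing one hydrogen. Two bonds form: C6-N3 joins the carbon end of the nitrile oxide to the nitrogen of the nitrile, and O2-C9 joins its oxygen to the nitrile carbon. C6-N8 and N3-C9, both triple as drawn on the left, stand in the product as bonds of a new oxadiazole ring, and the formal charges on N8 and O2 are gone. In that ring C6 bears the acetyl group and C9 bears the dioxolane ring. Both barriers count from the separated molecules, at B3LYP-D3(BJ)/def2-SVP in the gas phase, with geometries and harmonic frequencies of that level; in this class two molecules meet at the saddle point. To the electronic barrier is added the change in zero-point energy, the energy that a molecule's vibrations keep even at absolute zero. This step's barrier: 8.0 kcal/mol in electronic energy, 8.7 kcal/mol with zero-point energy; the correction is +0.7 kcal/mol. Over 66 counted steps of the class: a median correction of +0.7 kcal/mol, +0.4 kcal/mol to +1.2 kcal/mol for four in five; this step's correction lies inside that range. To estimate a further step of this class, add 0.7 kcal/mol to its electronic barrier and expect to be within 0.5 kcal/mol, as for at least four in five counted steps. Applied here the rule yields 8.7 kcal/mol, the calculation 8.7 kcal/mol; that leaves 0.0 kcal/mol, which is inside the margin.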